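Which atoms of this molecule find a new partner, and what does each side of the step look like?

Let us read the groups at the reacting atoms straight off the drawing: `c1cc(-c2ccncc2)[c:6]([N:3]=[N+:5]=[N-:4])[n:9]c1>>c1cc(-c2ccncc2)[c:6]2[n:3][n:5][n:4][n:9]2c1`.

As drawn, from left to right, this step is an azide-tetrazole ring closure.

On the left stands a pyridine ring whose ring nitrogen is N9. The carbon next to that nitrogen, C6, carries the azide group through N3. The azide is an open chain running from N3 through N5 to the terminal N4, with a formal plus charge on N5 and a formal minus charge on N4. The ring carbon on the other side of C6 carries a second pyridine ring, joined through the carbon opposite its own nitrogen.

On the right stands one molecule built from the same atoms, now with two fused rings at the reacting end. A new five-membered ring, with N3, N5, N4 and N9 as four nitrogens in a row and C6 as its one carbon, shares the C6-N9 edge with the six-membered ring. The one new bond is N9-N4, which ties the terminal azide nitrogen back to the ring nitrogen. N4 has a single partner on the left, N5, and two on the right, N5 and N9. No bond is gone. C6-N3, drawn single on the left, gains double-bond character in the new ring. N5-N4 is drawn double on the left and as a bond of the new ring on the right. The formal charges on N5 and N4 are absent from the right side, where every atom is drawn neutral.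

In this class one molecule becomes another; everything here is at B3LYP-D3(BJ)/def2-SVP in the gas phase, the geometries and harmonic frequencies too; for both reaction energies the reactant side's energy is taken off the product side's: a difference between the reactant and the product, each at its lowest located minimum; 298.15 K, every species an ideal gas at 1 atm.

In electronic energy the reaction energy is -0.9 kcal/mol, in free energy 1.1 kcal/mol: this step's correction comes to +2.0 kcal/mol.

The number of molecules stays the same, so translation and nearly all rotation carry over: the entropy term alone comes to +1.5 kcal/mol; the remaining +0.5 kcal/mol of the correction comes from zero-point energy and thermal enthalpy.

Whatever the class, over 14,077 computed steps in which one molecule becomes another, the largest with 26 non-hydrogen atoms, 0.0 kcal/mol is the median correction, and from -1.7 kcal/mol to +2.8 kcal/mol lie four in five; so a step of no known class is estimated by its electronic reaction energy unchanged, with 2.8 kcal/mol as the margin.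

Narrowed to this class (401 counted steps) the median correction is +2.2 kcal/mol and four in five fall between +1.9 kcal/mol and +2.7 kcal/mol; this step's own correction lies inside that range.

The reaction energy in free energy of a further step of this class is estimated by its electronic reaction energy plus 2.2 kcal/mol, the margin being 0.5 kcal/mol (how far that range reaches from its median); it is the correction's spread that the margin measures: how accurate the reaction energy is at this level is another matter.

This step by the coarser rule: -0.9 kcal/mol unchanged, against 1.1 kcal/mol from the calculation, a gap of 2.0 kcal/mol, inside that rule's margin of 2.8 kcal/mol.

The class's rule yields -0.9 kcal/mol plus 2.2 kcal/mol, that is 1.3 kcal/mol, and leaves 0.2 kcal/mol to the computed 1.1 kcal/mol: inside the class's margin of 0.5 kcal/mol; on this step the class's rule is the closer of the two. For steps of this kind the more reliable ωB97M-V/def2-TZVP puts the electronic reaction energy about 6 kcal/mol lower than B3LYP-D3(BJ)/def2-SVP does, which would make it about -7 kcal/mol for this step. In free energy that makes about -5 kcal/mol, which is downhill, not uphill.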